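`c1ccc([C:5]#[N+:7][N-:9][C:1](c2cccnc2)=[CH2:8])cc1>>c1ccc([C:5]2=[N:7][N:9]=[C:1](c3cccnc3)[CH2:8]2)cc1`

`CO[C:1](=[CH2:8])[N-:9][N+:7]#[C:5]c1ccccc1>>CO[C:1]1=[N:9][N:7]=[C:5](c2ccccc2)[CH2:8]1`

Taken from left to right as drawn, each of the two reactions is a 1,5-electrocyclisation of an N-vinyl nitrile imine.

What stays the same in both reactions is the open chain on the left-hand side and the ring on the right-hand side. In the 3-pyridyl member and in the methoxy member alike, the left-hand side carries a phenyl group on C5. C5 is triply bonded to N7, which bears a positive formal charge; N7 is singly bonded to N9, which bears a negative formal charge; N9 is singly bonded to C1; and C1 is doubly bonded to C8, a terminal methylene carbon. The right-hand side of each reaction is an uncharged five-membered ring.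

The right-hand side has one bond that the left-hand side lacks: C5-C8, which closes the ring. As drawn, no connection between atoms is gone. C5-N7 is a triple bond on the left-hand side and a double bond on the right-hand side. C1-C8 drops to a single bond, and N9-C1 rises to a double bond. The formal charges on N7 and N9 are gone.

The one group that is changed sits on C1. The 3-pyridyl member has a pyridine ring there, joined through its carbon at position three; the methoxy member has an oxygen bearing a methyl group, joined through that oxygen. On each side of each reaction, the group stands directly on C1, an atom whose bonds change. The new bond C5-C8 does not touch C1; it starts from C8, the neighbour of C1.

Both reaction energies are defined alike: the difference between the reactant and the product, each at its lowest located minimum, with the left-hand side subtracted; the structures of reactants and products were optimised once, in the gas phase, and both media use them; the level B3LYP-D3(BJ)/def2-SVP and electronic energy are common to the four reaction energies; lower means further towards the negative; at 1.0 kcal/mol or less apart, two reaction energies are too close to call.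

The 3-pyridyl member's reaction energy in the gas phase amounts to -41.9 kcal/mol, the methoxy member's to -45.6 kcal/mol: the methoxy member is lower in reaction energy by 3.7 kcal/mol.

In a conductor-like polarizable continuum model of toluene, -43.6 kcal/mol is computed as the reaction energy of the 3-pyridyl member, -47.1 kcal/mol as that of the methoxy member; the two differ by 3.5 kcal/mol, with the methoxy member the lower.

The methoxy member's reaction energy less the 3-pyridyl member's equals the energy of an exchange on paper, in which the methoxy member's reaction runs forwards and the 3-pyridyl member's backwards.

From the gas phase to the conductor-like model of toluene, -1.7 kcal/mol is the shift of the 3-pyridyl member's reaction energy and -1.5 kcal/mol that of the methoxy member's; with its sign, the difference is -3.7 kcal/mol before and -3.5 kcal/mol after the change, 0.2 kcal/mol apart.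

Within the class (86 counted pairs from 59 reactions), a pair's difference changes by a median of 0.3 kcal/mol, against 1.7 kcal/mol for a reaction energy alone, both as sizes; in eight pairs out of ten the change is 0.5 kcal/mol or less; ranking is possible in the gas phase for 54 pairs: in the conductor-like model of toluene the ranking comes out the same in 49, opposite in none, too close to call in 5; this pair was itself counted for the class.

If a pair is a new one of this class, carry the difference in the gas phase over unchanged; eight times out of ten the difference in the conductor-like model of toluene lies within 0.5 kcal/mol of that; the ranking is kept in 49 of 54 ranked pairs; single reaction energies are shifted at least twice as much, 1.7 kcal/mol against 0.3 kcal/mol in the median; the 0.5 kcal/mol reflects how the differences scatter, not how accurate the continuum model is.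

This pair's own difference changes by 0.2 kcal/mol between the two settings, within the rule's 0.5 kcal/mol; and the methoxy member keeps the lower reaction energy from the gas phase to the conductor-like model of toluene.

How often such an estimate holds was counted on some computed cases of the class; for further cases it may hold less often.

The gas-phase reaction energies are better taken from ωB97M-V/def2-TZVP, which on the same geometries gives -52.4 kcal/mol for the 3-pyridyl member and -56.6 kcal/mol for the methoxy member.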